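`CC(=O)[N-:3]/[N+:7](C)=[N:6]/C.C=CC[CH:1]=[CH2:4]>>C=CC[C@@H:1]1[N:6](C)[N:7](C)[N:3](C(C)=O)[CH2:4]1`

`CC(=O)[N-:3]/[N+:7](C)=[N:6]/C.C1CC1[CH:1]=[CH2:4]>>CC(=O)[N:3]1[N:7](C)[N:6](C)[C@@H:1](C2CC2)[CH2:4]1`

One class holds both reactions shown: taken from left to right as drawn, either one is a 1,3-dipolar cycloaddition of an azimine to an alkene.

The single change between the two structures is the group on C1: the allyl member carries an allyl group there, the cyclopropyl member a cyclopropyl group. On the left-hand side of each reaction stand two separate molecules. One is the azimine, an open chain of three nitrogen atoms in the order N3, N7, N6, with a formal negative charge on N3 and a formal positive charge on N7; N3 bears the acetyl group, and N7 and N6 bear a methyl group each. The other is the alkene, whose double bond joins C1 to the methylene end C4. On the right-hand side of each reaction stands one molecule, with a ring of five atoms: N3, N7, N6, C1 and C4. Two bonds are new in both reactions, N6-C1 and N3-C4. The double bonds N6-N7 and C1-C4 are gone: each drops to a single bond. The formal charges on N3 and N7 are gone as well. On both sides the changed group is bonded directly to C1, an atom whose bonds change: on the left-hand side C1 is an end of the alkene double bond, on the right-hand side a ring atom bonded to N6 and C4.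

For both members the reaction energy is taken between the separate, relaxed molecules of the two sides, right-hand side less left-hand side; the four reaction energies are electronic energies, computed for the gas phase; the four numbers rest on the structures optimised at B3LYP-D3(BJ)/def2-SVP; a difference of 1.0 kcal/mol or less is too close to call; above that, the lower reaction energy is the more negative or less positive one. At M06-2X/def2-TZVP the reaction energy of the allyl member is -44.2 kcal/mol and that of the cyclopropyl member -47.8 kcal/mol; the cyclopropyl member's reaction energy is the lower of the two, by 3.6 kcal/mol. The allyl member's reaction energy at ωB97M-V/def2-TZVP amounts to -45.8 kcal/mol, the cyclopropyl member's to -49.9 kcal/mol; the cyclopropyl member's reaction energy is the lower of the two, by 4.1 kcal/mol. Subtracting the allyl member's reaction energy from the cyclopropyl member's gives the energy of a formal exchange: the cyclopropyl member's reaction forwards, the allyl member's backwards. From M06-2X/def2-TZVP to ωB97M-V/def2-TZVP, -1.6 kcal/mol is the shift of the allyl member's reaction energy and -2.1 kcal/mol that of the cyclopropyl member's; the difference was -3.6 kcal/mol and becomes -4.1 kcal/mol: a change of 0.5 kcal/mol. From 214 reactions of this class 289 pairs were formed and counted: a reaction energy shifts by 2.0 kcal/mol in the median, a difference by 0.4 kcal/mol (sizes only); eight in ten differences change by 0.7 kcal/mol at most; for the 215 pairs that can be ranked at M06-2X/def2-TZVP, the ranking at ωB97M-V/def2-TZVP is the same in 208, reversed in none and too close to call in 7; this pair was itself counted. For a pair of the class that was not counted, estimate the difference at ωB97M-V/def2-TZVP by the one at M06-2X/def2-TZVP; eight times out of ten the two lie within 0.7 kcal/mol; in 208 of the 215 ranked pairs the lower member stays the same; the 0.4 kcal/mol of a difference compares with 2.0 kcal/mol for a reaction energy on its own: at least double; what is measured is the change of level, not the error of either level. The rule, applied to this pair, misses by 0.5 kcal/mol, within the 0.7 kcal/mol allowed; and the cyclopropyl member keeps the lower reaction energy from M06-2X/def2-TZVP to ωB97M-V/def2-TZVP.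

How often such an estimate holds was counted on some computed cases of the class; for further cases it may hold less often.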